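`F[C@:9]1(CC2CC2)[N:1]=[N:7]1`

Note to self: one saddle point, several honest barriers, so keep track of which is which.

The reactant is built on a three-membered ring of one carbon and two nitrogens. The ring carbon is C9. It bears a fluorine and a methylene group, and that methylene leads on to a cyclopropyl ring. The two ring nitrogens are N1 and N7, drawn with a double bond between them, and they bear no substituents at all. Here is the step as drawn: `F[C@:9]1(CC2CC2)[N:1]=[N:7]1>>F[C:9]CC1CC1.[N:1]#[N:7]`. As drawn, from left to right, this step is a loss of dinitrogen from a diazirine to a carbene. Two bonds break, C9-N1 and C9-N7. On the right, N1 and N7 are drawn with a triple bond and have left the carbon skeleton. C9 stays attached to its fluorine and its methylene. The cyclopropyl ring is drawn the same on both sides.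

How high is the barrier to this? And what does that question mean: which kind of energy, and counted from which point? Take the bare electronic energy as the baseline. For the baseline, what follows is electronic energy at ωB97M-V/def2-TZVP on geometries from B3LYP-D3(BJ)/def2-SVP in the gas phase, with each barrier counted from the reactant at its lowest located minimum, wherever nothing else is named. The step has a 37.5 kcal/mol barrier above the reactant at its lowest located minimum, in electronic energy at ωB97M-V/def2-TZVP//B3LYP-D3(BJ)/def2-SVP in the gas phase.

Now walk along the kinds of energy, one at a time. With the zero-point term included, the step has a 35.2 kcal/mol barrier above the reactant at its lowest located minimum, in electronic energy with zero-point energy at ωB97M-V/def2-TZVP//B3LYP-D3(BJ)/def2-SVP in the gas phase. The next kind gives a 35.4 kcal/mol barrier above the reactant at its lowest located minimum, in enthalpy at ωB97M-V/def2-TZVP//B3LYP-D3(BJ)/def2-SVP in the gas phase.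

The free energy of activation is the free-energy difference between the saddle point and the starting state, and it is the quantity that enters a rate expression. The harmonic treatment gives a 35.1 kcal/mol barrier above the reactant at its lowest located minimum, in free energy (harmonic, 1 atm) at ωB97M-V/def2-TZVP//B3LYP-D3(BJ)/def2-SVP in the gas phase. What happens to the low modes? Treated the Grimme way, they give a 35.0 kcal/mol barrier above the reactant at its lowest located minimum, in free energy (low modes after Grimme, 1 atm) at ωB97M-V/def2-TZVP//B3LYP-D3(BJ)/def2-SVP in the gas phase. Seen as a shift, the barrier, counted from the reactant at its lowest located minimum, falls by 2.5 kcal/mol when free energy (low modes after Grimme, 1 atm) takes the place of electronic energy at B3LYP-D3(BJ)/def2-SVP in the gas phase.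

Then the standard state. The harmonic treatment now gives a 35.1 kcal/mol barrier above the reactant at its lowest located minimum, in free energy (harmonic, 1 M) at ωB97M-V/def2-TZVP//B3LYP-D3(BJ)/def2-SVP in the gas phase. With the Grimme low modes, the step has a 35.0 kcal/mol barrier above the reactant at its lowest located minimum, in free energy (low modes after Grimme, 1 M) at ωB97M-V/def2-TZVP//B3LYP-D3(BJ)/def2-SVP in the gas phase.

From where is all of this counted? There is one reactant here and no pair of partners, so no complex enters the question. Everything so far starts from the reactant at its lowest located minimum. The path has a starting point of its own as well, the minimum at its reactant end. Counted from there, the step has a 37.5 kcal/mol barrier above the minimum at the reactant end of the path, in electronic energy at ωB97M-V/def2-TZVP//B3LYP-D3(BJ)/def2-SVP in the gas phase.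

Where does the step lead? The right side is the carbene `F[C]CC1CC1` plus dinitrogen `N#N`. The step has a reaction energy that comes to 12.5 kcal/mol between the minima at the two ends of the path, in electronic energy at B3LYP-D3(BJ)/def2-SVP in the gas phase. It also has a reaction energy that comes to 7.2 kcal/mol between the minima at the two ends of the path, in electronic energy at ωB97M-V/def2-TZVP//B3LYP-D3(BJ)/def2-SVP in the gas phase.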